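Groups before anything else. In `CC(=O)[CH:8]=[N+:6]=[N-:5]`, C8 carries an acetyl group and one hydrogen and is bonded to N6, which has the formal plus charge; N5 at the end of the chain has the formal minus charge. In `CCOC(=O)C[C:3]#[CH:9]`, C9 is the terminal alkyne carbon and keeps its hydrogen, while C3 carries a methylene group that leads on to the ethyl ester group. The right side is `CCOC(=O)C[C:3]1=[CH:9][N:5]=[N:6][C@H:8]1C(C)=O`.

The step drawn here, read from left to right, is a 1,3-dipolar cycloaddition of a diazo compound to an alkyne.

Reading the drawing, two bonds form, C8-C3 and N5-C9, and they close a ring of five atoms: C3, C9, N5, N6 and C8. C8-N6 drops to a single bond. C3-C9 is drawn triple on the left and double on the right. The ester and acetyl groups stay as drawn on both sides. The transition state is s-trans: the carbonyl group on C8 has its oxygen on the side of its bond to C8 away from the double bond C8-N6.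

What is open: how high is the saddle point of this step? What happens to that number as I change the kind of energy I quote for the same structure? And where does the step end relative to its start?

Convention for these notes: unless something else is named, an energy here is an electronic energy at ωB97M-V/def2-TZVP on geometries from B3LYP-D3(BJ)/def2-SVP in the gas phase, and a barrier is counted from the separated molecules. The calculation gives a barrier of 16.0 kcal/mol above the separated molecules, in electronic energy at ωB97M-V/def2-TZVP//B3LYP-D3(BJ)/def2-SVP in the gas phase.

Now the kinds of energy, one at a time. With zero-point energy included, I write down a barrier of 17.1 kcal/mol above the separated molecules, in electronic energy with zero-point energy at ωB97M-V/def2-TZVP//B3LYP-D3(BJ)/def2-SVP in the gas phase. Enthalpy is the next entry, a barrier of 16.6 kcal/mol above the separated molecules, in enthalpy at ωB97M-V/def2-TZVP//B3LYP-D3(BJ)/def2-SVP in the gas phase. Then comes free energy, where the harmonic treatment yields a barrier of 30.3 kcal/mol above the separated molecules, in free energy (harmonic, 1 atm) at ωB97M-V/def2-TZVP//B3LYP-D3(BJ)/def2-SVP in the gas phase.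

The treatment of low modes after Grimme gives each vibration an entropy between that of a harmonic oscillator and that of a free rotor, closer to the rotor the softer the vibration, and leaves zero-point energy and enthalpy harmonic. Under that treatment the saddle point has a barrier of 31.1 kcal/mol above the separated molecules, in free energy (low modes after Grimme, 1 atm) at ωB97M-V/def2-TZVP//B3LYP-D3(BJ)/def2-SVP in the gas phase.

The standard state is the final switch. The harmonic entry then becomes a barrier of 28.4 kcal/mol above the separated molecules, in free energy (harmonic, 1 M) at ωB97M-V/def2-TZVP//B3LYP-D3(BJ)/def2-SVP in the gas phase. The entry with the low modes treated after Grimme becomes a barrier of 29.2 kcal/mol above the separated molecules, in free energy (low modes after Grimme, 1 M) at ωB97M-V/def2-TZVP//B3LYP-D3(BJ)/def2-SVP in the gas phase.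

Now the end of the path, the ring in the drawing. The step has a reaction energy of -44.9 kcal/mol between the minima at the two ends of the path, in electronic energy at ωB97M-V/def2-TZVP//B3LYP-D3(BJ)/def2-SVP in the gas phase. It also has a reaction energy of -41.2 kcal/mol between the minima at the two ends of the path, in electronic energy at B3LYP-D3(BJ)/def2-SVP in the gas phase.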